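`C[C:5]1([N+:9]#[C-:7])CC1CO`

The bond C5-C7 has to be made and the bond C5-N9 has to be broken in the step `C[C:5]1([N+:9]#[C-:7])CC1CO>>C[C:5]1([C:7]#[N:9])CC1CO`. This step is classed by the bonds that change in it: a carbon-carbon bond forms and a carbon-nitrogen bond breaks; the other members are steps that start from one molecule, taken from a public data set and computed anew, that share this pattern. For the class it counts which bonds change and which of them share an atom, nothing else in the molecule; no member has more than 10 non-hydrogen atoms. The reactant `[C-:7]#[N+:9][C:5]1(C)CC1CO` is a cyclopropane that carries an isocyano group, and it has eight non-hydrogen atoms: six carbons, one nitrogen and one oxygen. The three ring carbons are C5, a methylene carbon and a methine carbon, and the methine carbon bears a hydroxymethyl group. C5 is a quaternary centre: besides its two ring neighbours it bears a methyl group and N9. N9 is the inner atom of the isocyano group and carries a formal positive charge. It is triply bonded to C7, the terminal atom of the group, which carries a formal negative charge and has no other neighbour. The two bonds that change meet at C5, and their other ends, C7 and N9, are bonded to each other. In the product `C[C:5]1([C:7]#[N:9])CC1CO`, a nitrile, C5 bears C7 through the new bond, C7 is the inner atom of a cyano group, N9 is its terminal atom, and neither atom carries a formal charge.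
Electronic energies in the gas phase, barriers from the minimum at the reactant end of the path; both levels on geometries from B3LYP-D3(BJ)/def2-SVP. This step's barrier reads 40.5 kcal/mol at M06-2X/def2-TZVP and 39.3 kcal/mol at ωB97M-V/def2-TZVP, a move by -1.2 kcal/mol. The class's own record, 155 steps computed alike: a median move of -0.4 kcal/mol, eight of ten from -1.3 kcal/mol to +1.2 kcal/mol: this step lies inside that span. The class's median move is small, -0.4 kcal/mol, so it is the allowance that counts; for a next step computed alike expect the barrier at ωB97M-V/def2-TZVP within 1.6 kcal/mol of its barrier at M06-2X/def2-TZVP plus the class's median: it held in eight of ten or more of these steps. This step's own barriers, 40.5 kcal/mol at M06-2X/def2-TZVP and 39.3 kcal/mol at ωB97M-V/def2-TZVP, differ by 1.2 kcal/mol; the sum with the median, 40.1 kcal/mol, is 0.8 kcal/mol off, within the allowance. The 155 steps counted include this step.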